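What would somebody say of `CNC(=O)[C:4]([O:9][CH2:6][CH:5]=[CH2:7])=[CH2:3]>>CNC(=O)[C:4](=[O:9])[CH2:3][CH2:7][CH:5]=[CH2:6]` with nothing but the drawing to go on? The forecaster thought at once of a sigmatropic shift of an allyl vinyl ether. As drawn, O9-C6 breaks and C3-C7 forms, while O9 ends as the ketone oxygen on C4. The six atoms C3, C4, O9, C6, C5 and C7 make up the ring of reacting atoms.

How did the reasoning go on from there? The forecaster reasoned that the amide group on C4 would pull electron density out of the enol ether. It expected this to bring the barrier down against that of an unsubstituted ether. The boat arrangement was thought to cost extra torsional energy against a chair, so the forecaster expected the barrier to end above what a chair would need. For the geometry, the forecaster judged the carbon-oxygen bond to be weak and polar, so it should be only moderately stretched. The new carbon-carbon bond should still be long, the forecaster argued. The reorganisation of the bonds as a whole was expected to stand about midway, and the forecaster guessed a central transition state.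

What has to be known before any of this can be weighed? To begin with, whether there is a proper saddle point at all. The optimised boat structure has a single imaginary frequency of 406i cm-1, and the path runs in one stage.

Next, how wide is the gap that has to close? The new bond is found with C3-C7 measuring 2.42 Å at the transition state, against C3-C7 measuring 1.54 Å at the product end of the path. The blind forecast of 2.30 Å for C3-C7 at the transition state came out 0.12 Å too short, which counts as a hit.

And how stretched is the ether bond? The path begins with O9-C6 measuring 1.42 Å at the reactant end of the path and reaches O9-C6 measuring 1.97 Å at the transition state. On this second distance, the forecast of 1.93 Å for O9-C6 came out 0.04 Å too short, which counts as a hit.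

Lengths alone do not say how far a bond has changed, and a measure must be named for that: the bond orders are of Wiberg's kind, in the IAO basis and the charges are IAO charges, at B3LYP-D3(BJ)/def2-SVP. By this measure C3-C7 has made 28% of its change in bond order at the transition state, whereas O9-C6 has made 58% of its change in bond order. The four bonds of the ring that only change their order can be asked too. The saddle point has a bond order of 1.36 for C4-O9 and a bond order of 1.40 for C6-C5. Beside them stand a bond order of 1.50 for C3-C4 and a bond order of 1.55 for C5-C7. Where does that leave the saddle point between the two ends? In the mean, the two forming and breaking bonds have made 43% of their change in bond order on average. The blind forecast that the transition state would be central holds: the saddle point is central.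

Only the height is left, and an energy means nothing until its convention is fixed: the level is ωB97M-V/def2-TZVP//B3LYP-D3(BJ)/def2-SVP in the gas phase and the energies are given in enthalpy, unless something else is named; a barrier is counted from the reactant at its lowest located minimum. How much does the answer depend on the method? With one geometry throughout, the barrier in enthalpy above the reactant at its lowest located minimum in the gas phase, always with the saddle point and the minima on both sides as optimised at B3LYP-D3(BJ)/def2-SVP, comes to 26.0 kcal/mol at B3LYP-D3(BJ)/def2-SVP, 24.0 kcal/mol at B3LYP-D3(BJ)/6-31G(d), 24.3 kcal/mol at B3LYP-D3(BJ)/def2-TZVP, 32.5 kcal/mol at M06-2X/6-311+G(d,p) and 31.7 kcal/mol at ωB97M-V/def2-TZVP. As for the height, the blind forecast of 31.0 kcal/mol for the barrier in enthalpy above the reactant at its lowest located minimum at ωB97M-V/def2-TZVP//B3LYP-D3(BJ)/def2-SVP in the gas phase came out 0.7 kcal/mol too low, which counts as a hit.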